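Here is the step: `[Au+:3]<-1(<-[C:2](#[C:5]1C)c1cc(ncc1[NH2:1])-n1nc(cc1O)-c1ccccc1)<-[C:4]1N(C)C(=C(C)N1C)C>>[Au:3]([C:2]1=[C:5](C)[NH2+:1]c2c1cc(nc2)-n1nc(-c2ccccc2)cc1O)<-[C:4]1N(C)C(C)=C(C)N1C`. Start, as you read the drawing, at the phenyl ring. It is bonded to a ring with two bonded nitrogens and a hydroxyl group, and that ring is bonded to a pyridine ring. On the pyridine ring, the amino nitrogen N1 stands on the carbon beside the one that carries C2, and C2 has a triple bond to C5, which bears a methyl group. What sits on the metal? At the start Au3 carries a tetramethyl imidazolylidene carbene. This is a single step of the cycle, from a complex taken as formed. Arrows mark ligand atoms that lend electrons to the metal, and neighbouring carbons with arrows are held side-on as one unit. Which bonds change? As the drawing has it, C5-N1 forms, and Au3-C5 breaks. The step is the closure of a five-membered ring by a neighbouring heteroatom on a gold-bound alkyne. The whole is a singly charged cation, taken without a counterion. The neural network potential OrbMol v2 yielded the energies and coordinates. Keep C2, C5 and N1 in view as you read on.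

The forecaster saw the drawing, the kind of step, the method and a note on the starting form, but no number. The forecaster took the carbene for a strong donor, one that blunted the pull of the cationic gold on the alkyne yet steadied the vinyl gold product. The methyl group on C5 could support positive charge while C2 sat on the electron-poor pyridine ring, and the metal seemed likely to slip toward C2 and leave C5 open to attack. The forecaster judged N1 a weak nucleophile, its lone pair shared with a ring further drained by the azole, and reasoned that this and the endo closure, which forced the alkyne to bend in a constrained way, together pointed to a middling barrier. In the product, a new carbon-nitrogen bond and a strong gold-vinyl bond stood against an acidic, unsolvated ring ammonium and the lost conjugation of the amine, and the forecaster judged that these nearly cancelled, leaving the step slightly uphill. From a near-neutral step with a poor nucleophile, the forecaster then reasoned toward a fairly late saddle point, with C5-N1 well formed but still long and Au3-C5 stretched as the metal settled onto C2.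

Now for the calculation. OrbMol v2 aims to copy ωB97M-V/def2-TZVPD, and a small network taught at this level on like steps corrected the electronic energies. The electronic energies hold no zero-point energy. Gas-phase electronic energy is meant, counted from the starting form. What stands between you and the product? The step has to cross a barrier that comes to 14.3 kcal/mol. A single starting conformer lies behind the barrier. On the barrier the forecaster named 18.0 kcal/mol, which is 3.7 kcal/mol too high. And the overall energy? The second minimum sits 3.8 kcal/mol below the first, which leaves 18.1 kcal/mol for the reverse step. The forecast of 2.0 kcal/mol for end minus start was 5.8 kcal/mol too high.

What does the metal do along the way? The angle Au3-C2-C5 is 76° in the reactant form, 113° at the transition state and 131° in the product form. Au3-C2 comes to 2.09 Å in the transition structure, against 2.23 Å in the reactant form and 2.05 Å in the product form. At the transition state C2-C5 comes to 1.26 Å; it is 1.23 Å in the reactant form and 1.33 Å in the product form. In the reactant form Au3-C4 is 2.03 Å, at the saddle point 2.04 Å, in the product form 2.05 Å. The angle C4-Au3-C2 is 171° at the saddle point and 176° in the product form. And the two bonds in play? C5-N1 moves from 2.34 Å in the transition structure to 1.53 Å in the product form. For C5-N1 at the saddle the guess came to 1.95 Å, 0.39 Å too short. Au3-C5 goes from 2.28 Å through 2.83 Å at the saddle to 3.09 Å. On Au3-C5 at the transition state the forecaster said 2.75 Å, which is 0.08 Å too short.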